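`CCOC(=O)[C:7]#[N+:1][O-:2].CC[C:4]#[C:6]C`

An ethyl ester group sits on C7 of `CCOC(=O)[C:7]#[N+:1][O-:2]`, joined to it through the carbonyl carbon, and C7 is triply bonded to N1, which carries the formal positive charge, with O2 beside it carrying the formal negative charge. The partner `CC[C:4]#[C:6]C` is an unsymmetrical alkyne: an ethyl group on C4, a methyl group on C6, and a triple bond between those two carbons. The right-hand side of the drawing is the single molecule `CCOC(=O)[c:7]1[n:1][o:2][c:4](CC)[c:6]1C`.

The step drawn here, read from left to right, is a 1,3-dipolar cycloaddition of a nitrile oxide to an alkyne.

The product is a neutral five-membered ring of three carbons, one nitrogen and one oxygen. Two bonds are new on the product side: C7-C6 joins the carbon bearing the ester group to the carbon bearing the methyl group, and O2-C4 joins the oxygen to the carbon bearing the ethyl group. No bond between the labelled atoms is gone from the drawing: C7-N1 and C6-C4, each triple on the left, stand as ring bonds on the right. The formal charges on N1 and O2 are absent from the product.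

All energies are electronic energies in the gas phase; a reaction energy is the difference between the separate, relaxed molecules of the two sides; the geometries come from B3LYP-D3(BJ)/def2-SVP and stay the same at both levels. The reaction energy of this step is -76.2 kcal/mol at B3LYP/def2-SVP, -83.2 kcal/mol at B3LYP-D3(BJ)/def2-SVP: a shift of -7.0 kcal/mol. Within the class, over 231 counted steps, the same change of level shifts the reaction energy by -7.0 kcal/mol in the median, by -8.5 kcal/mol to -5.4 kcal/mol in eight of ten; this step is among those counted and lies inside that span. With a further step of this class in hand, take 7.0 kcal/mol off its reaction energy at B3LYP/def2-SVP to estimate the one at B3LYP-D3(BJ)/def2-SVP, allowing 1.6 kcal/mol, that span's farthest reach from its median; the margin is on the shift between the two levels alone, not on how accurate either level is. Worked on this step, -76.2 kcal/mol less 7.0 kcal/mol makes -83.2 kcal/mol: the value at B3LYP-D3(BJ)/def2-SVP, to the tenth.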